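`C[n:3]1[n:4][c:5](-c2ccccc2)[o:8][c:9]1=O`

A methyl group sits on N3, a phenyl group sits on C5, and a carbonyl oxygen outside the ring sits on C9. All three atoms belong to one heterocycle, the reactant `Cn1nc(-c2ccccc2)oc1=O`, which with labels on its reacting atoms is `C[n:3]1[n:4][c:5](-c2ccccc2)[o:8][c:9]1=O`. This molecule has a five-membered ring built from two adjacent nitrogen atoms, two carbon atoms and one oxygen atom. Going round the ring, N3 is bonded to N4, N4 to C5, C5 to O8, O8 to C9, and C9 back to N3. N3 therefore stands between N4 and the carbonyl carbon, while O8 stands between the phenyl-bearing C5 and the same carbonyl carbon. N4 and O8 carry no substituent. The whole reaction, as drawn, is `C[n:3]1[n:4][c:5](-c2ccccc2)[o:8][c:9]1=O>>C[N-:3][N+:4]#[C:5]c1ccccc1.O=[C:9]=[O:8]`. One molecule goes to two, and no new bond forms between atoms that were apart. C5-O8 breaks and N3-C9 breaks, which cuts the ring at two places. One fragment consists of C9, O8 and the carbonyl oxygen, and it leaves as carbon dioxide, `O=[C:9]=[O:8]`. In that product, C9-O8 rises to a double bond. The other fragment is the open chain `C[N-][N+]#Cc1ccccc1`, labelled `C[N-:3][N+:4]#[C:5]c1ccccc1`, which runs from N3 through N4 to C5. C5-N4, drawn as a double bond in the ring, is a triple bond in this chain. N3 carries a formal negative charge and N4 a formal positive charge. The methyl group stays on N3 at one end of the chain, and the phenyl group stays on C5 at the other end. Carbon dioxide takes neither group, so both substituents of the ring end up in the chain. For this reaction's class there is a card, counted over 33 reactions that we computed ourselves; as drawn, each is a loss of carbon dioxide from a 1,3,4-oxadiazol-2(3H)-one to a nitrile imine, and each has a path that joins its two ends; all of them start from a 1,3,4-oxadiazol-2(3H)-one with a methyl, phenyl or pentafluorophenyl group at position 5 and a carbon-bound group on the nitrogen at position 3; this reaction, of which the same holds, is not among them. Energies are electronic energies at ωB97M-V/def2-TZVP//B3LYP-D3(BJ)/def2-SVP in the gas phase; a barrier counts from the minimum at the reactant end of the path. The card's median barrier, 59.2 kcal/mol, serves as the estimate for this reaction; eight of ten of the card's barriers lie between 57.3 kcal/mol and 60.1 kcal/mol. With each member left out in turn, the median of the others misses its barrier by 0.9 kcal/mol on the mean and comes within two kcal/mol for 88% of them. Calculated, this reaction's barrier is 60.6 kcal/mol. Against the card's middle eight tenths this barrier lies over the span's upper end. The estimate came out 1.4 kcal/mol too low, a miss about as large as the card's mean error of 0.9 kcal/mol. At the saddle point, for C5-O8 eight of ten of the card's reactions have 2.27 Å to 2.46 Å; their median, the estimate, is 2.30 Å, and the calculation gives 2.48 Å, 0.18 Å from it; for N3-C9 eight of ten of the card's reactions have 1.66 Å to 1.78 Å; their median, the estimate, is 1.76 Å, and the calculation gives 1.66 Å, 0.10 Å from it. Judged by how far the bond changes have come, the transition state is late.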